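The forecaster's first thought on seeing `C[C:4](=[C:7]=O)[C:5](C)(C)[C:8](N)=O` beside `C[C:4]([C:7](=O)[C:8](N)=O)=[C:5](C)C` was of a group changing its seat. The forecaster pictured the amide-bearing carbon C8 bridging the two ends of a three-carbon chain, so that the reacting atoms would close a ring of four.

What can be read off the drawings without any help? In the reactant C8 is bonded to C5, the carbon that carries two methyl groups. In the product C8 is bonded to C7, which bears an oxygen on both sides of the arrow. So C8-C5 breaks and C7-C8 forms. C7-C4, drawn double in the reactant, drops to a single bond, and C4-C5 rises to a double bond. The four labelled atoms make up the ring of four at the transition state.

How high did the forecaster think the climb would be? The forecaster reasoned that the oxygen and the nitrogen of the amide could lend electron density to C8 as its old bond loosened. It reasoned also that the growing double bond between C4 and C5 would stabilise the transition state. Against that, the forecaster argued that a shift through a four-membered ring should cost much in angles and in reorganised bonds, so that the barrier would not be a small one.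

How long would the two partial bonds be? The forecaster thought that C8 would have to swing over C4 with both bonds stretched, and it expected the forming bond to be slightly the shorter of the two. And where would the saddle point lie? The forecaster reasoned that a strongly energy-releasing step should argue for an early one, but it judged that the need to bridge both ends would balance the bond orders, and its guess was central.

What has to be known next is the geometry at the saddle point. The calculation gives lengths of 2.26 Å for C8-C5 and 2.02 Å for C7-C8 at the transition state. Lengths alone say nothing on how much bonding is left, and a convention is needed for that: the bond orders are of Wiberg's kind, in the IAO basis and the charges are IAO charges, at B3LYP-D3(BJ)/def2-SVP on the data set's geometries. With it the calculation gives a C8-C5 bond order of 0.30 at the transition state and a C7-C8 bond order of 0.38. The two bonds of the chain show a C7-C4 bond order of 1.49 and a C4-C5 bond order of 1.16. On how far each of the two bonds at C8 has come: C8-C5 stands at 68% of its change in bond order, and C7-C8 stands at 42% of its change in bond order. For the pair as a whole, the two forming and breaking bonds have made 55% of their change in bond order on average.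

Now the energies, and with them the question of what they refer to: the level is B3LYP-D3/TZVP in the gas phase and the energies are given in electronic energy, unless something else is named; a barrier is counted from the reactant as the data set optimised it on its own. Bond orders and charges are ours, at B3LYP-D3(BJ)/def2-SVP on the geometries of the RGD1 data set; the energies are that set's own, at B3LYP-D3/TZVP; the set assigned the saddle point to this reaction with a trained classifier, and it reports no path followed from it at a DFT level. The data set lists this step in the opposite direction: the side told here as the reactant is the one that it lists as the product, and the barrier told here is counted from the data set's own energies of the saddle point and of that side.

How high is the saddle point? The calculation gives a barrier in electronic energy at B3LYP-D3/TZVP in the gas phase (above the reactant as the data set optimised it on its own) that comes to 68.6 kcal/mol. What separates the two sides? The calculation gives a reaction energy in electronic energy at B3LYP-D3/TZVP in the gas phase (between the molecules of the two sides, each as the data set optimised it on its own) that comes to -2.8 kcal/mol. At this level the calculation thus shows less energy released than the forecaster had supposed. For the way back it gives a reverse barrier of 71.4 kcal/mol in electronic energy at B3LYP-D3/TZVP in the gas phase (above the product as the data set optimised it on its own).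

That leaves the verdicts, item by item. On the breaking bond: the blind forecast of 2.10 Å for C8-C5 at the transition state was 0.16 Å too short. On the forming bond: the forecast of 2.05 Å for C7-C8 was 0.03 Å too long, which counts as a hit. On the place of the saddle point: the blind forecast that the transition state would be central holds: the saddle point is central. On the barrier: the blind forecast of 28.0 kcal/mol for the barrier in electronic energy at B3LYP-D3/TZVP in the gas phase (above the reactant as the data set optimised it on its own) was 40.6 kcal/mol too low.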